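Begin at the reactant end of the path and accept nothing beyond what the drawing shows. The step is `C[C:9]#[N+:3][N-:6]/[CH:4]=[N:1]/c1ccccc1Cl>>C[c:9]1[n:3][n:6][cH:4][n:1]1-c1ccccc1Cl`. The step drawn here, read from left to right, is a ring closure of an N-imidoyl nitrile imine to a 4H-1,2,4-triazole.

On the left stands an open chain of five atoms. C9 carries a methyl group and is drawn with a triple bond to N3, which bears a formal positive charge. N3 is joined to N6, which bears a formal negative charge. N6 is joined by a single bond to C4, a carbon with one hydrogen, and C4 is drawn with a double bond to N1. N1 holds a benzene ring, and that ring carries chlorine on the carbon next to the point of attachment. On the right the same five atoms form a ring: C9 and N1 are the two ends of the chain, so joining them closes a five-membered ring. C9-N1 is the bond that forms, and the methyl group and the chlorinated ring remain on C9 and on N1. C9-N3, N6-C4 and C4-N1 also deserve suspicion: each of them is drawn differently on the two sides.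

A drawing carries no energy, so the terms come now. Unless something else is named, an energy here is an electronic energy at B3LYP-D3(BJ)/def2-SVP in the gas phase and a barrier is counted from the minimum at the reactant end of the path. Likewise, by bond order is meant the Wiberg bond order in the IAO basis.

How far does C9 stand from N1 at the start of the stretch in which the bonds change? 1% of the way along the stretch of the path in which the bonds change, the electronic energy at B3LYP-D3(BJ)/def2-SVP in the gas phase lies 3.3 kcal/mol above the minimum at the reactant end of the path; C9-N1 measures 2.58 Å (bond order 0.12).

Where does the transition state lie, then? 14% of the stretch of the path in which the bonds change lies before the transition state.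

How high is it? The calculation gives a barrier of 3.6 kcal/mol above the minimum at the reactant end of the path, in electronic energy at B3LYP-D3(BJ)/def2-SVP in the gas phase, set beside a barrier of 3.2 kcal/mol above the minimum at the reactant end of the path, in electronic energy at ωB97M-V/def2-TZVP//B3LYP-D3(BJ)/def2-SVP in the gas phase.

How far has the bond change come at that saddle point? Judged by how far the bond change has come at the transition state, 11% (under 40% early, over 60% late), the transition state is early; the per cent of the stretch says where it lies on the way, which is another measure. The path runs in one stage.

At what place on the way does C9-N1 reach the middle of its change? C9-N1 reaches half of its change at 55% of the stretch of the path in which the bonds change.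

And what of C9-N1 further along, the bond that has to close the ring? 96% of the way along the stretch of the path in which the bonds change, the electronic energy at B3LYP-D3(BJ)/def2-SVP in the gas phase lies 30.7 kcal/mol below the minimum at the reactant end of the path; C9-N1 measures 1.49 Å (bond order 1.09).

The path goes on beyond the point at 96% of that stretch: the energy there is still 18.2 kcal/mol above the minimum at the product end of the path. The calculation finds a reaction energy that comes to -48.9 kcal/mol between the minima at the two ends of the path, in electronic energy at B3LYP-D3(BJ)/def2-SVP in the gas phase. B3LYP-D3(BJ)/def2-SVP puts this step's reaction energy too high: on the same geometries ωB97M-V/def2-TZVP gives -56.0 kcal/mol.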